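In `Fc1ccc([C@H:1]2[CH2:6][C:5](C(F)(F)F)=[N:3]2)cc1>>Fc1ccc(/[CH:1]=[N:3]\[C:5](C(F)(F)F)=[CH2:6])cc1`, C1 carries a fluorophenyl group and one hydrogen; C6 is a methylene carbon bonded to C1 and to C5; and C5 carries the trifluoromethyl group and is double-bonded to N3. Besides the fluorophenyl ring, the reactant holds a ring of four atoms, and that ring is gone in the product. C6-C1 breaks. N3-C1 rises to a double bond and C6-C5 rises to a double bond, while C5-N3 drops to a single bond. As drawn, from left to right, this step is a four-electron ring opening of a 1-azetine.

What remains open is the height of the saddle point between these two structures, and a height has no meaning until its terms are named. Which kind of energy is meant? From which minimum does the count start? How far apart do the figures for one saddle point lie?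

These questions call for a convention. Barriers are counted from the reactant at its lowest located minimum; unless something else is named they are given in electronic energy, in the gas phase, at ωB97M-V/def2-TZVP//B3LYP-D3(BJ)/def2-SVP. On that convention, the calculation arrives at a barrier of 39.2 kcal/mol in electronic energy above the reactant at its lowest located minimum at ωB97M-V/def2-TZVP//B3LYP-D3(BJ)/def2-SVP in the gas phase.

Zero-point energy is the first term to take up. Going from electronic energy to electronic energy with zero-point energy at B3LYP-D3(BJ)/def2-SVP in the gas phase lowers the barrier, counted from the reactant at its lowest located minimum, by 1.8 kcal/mol. The figure for the step is then a barrier of 37.4 kcal/mol in electronic energy with zero-point energy above the reactant at its lowest located minimum at ωB97M-V/def2-TZVP//B3LYP-D3(BJ)/def2-SVP in the gas phase. Enthalpy is the next kind of energy. Here the step has a barrier of 37.3 kcal/mol in enthalpy above the reactant at its lowest located minimum at ωB97M-V/def2-TZVP//B3LYP-D3(BJ)/def2-SVP in the gas phase. Free energy comes next, beginning with the harmonic treatment. The step then has a barrier of 38.1 kcal/mol in free energy (harmonic, 1 atm) above the reactant at its lowest located minimum at ωB97M-V/def2-TZVP//B3LYP-D3(BJ)/def2-SVP in the gas phase. The treatment of the low modes is a further choice, and the version after Grimme gives a barrier of 37.8 kcal/mol in free energy (low modes after Grimme, 1 atm) above the reactant at its lowest located minimum at ωB97M-V/def2-TZVP//B3LYP-D3(BJ)/def2-SVP in the gas phase.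

The standard state of a free energy is the reference pressure or concentration at which each species is taken to be present. Under the alternative standard state, the step has a barrier of 38.1 kcal/mol in free energy (harmonic, 1 M) above the reactant at its lowest located minimum at ωB97M-V/def2-TZVP//B3LYP-D3(BJ)/def2-SVP in the gas phase and a barrier of 37.8 kcal/mol in free energy (low modes after Grimme, 1 M) above the reactant at its lowest located minimum at ωB97M-V/def2-TZVP//B3LYP-D3(BJ)/def2-SVP in the gas phase.

The starting point of the count is a separate matter. The end of the path itself offers a minimum of its own to count from. The step there has a barrier of 39.2 kcal/mol in electronic energy above the minimum at the reactant end of the path at ωB97M-V/def2-TZVP//B3LYP-D3(BJ)/def2-SVP in the gas phase.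

The path ends with a reaction energy of -9.9 kcal/mol in electronic energy between the minima at the two ends of the path at B3LYP-D3(BJ)/def2-SVP in the gas phase.

It also ends with a reaction energy of -3.8 kcal/mol in electronic energy between the minima at the two ends of the path at ωB97M-V/def2-TZVP//B3LYP-D3(BJ)/def2-SVP in the gas phase.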